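`Clc1ccc([CH:3]=[N+:8]=[N-:5])cc1.COC(=O)[C:1]#[C:6]C(F)(F)F`

The ring of reacting atoms at the saddle point has five members, C3, N8, N5, C6 and C1, and these are the labelled atoms of the reaction as drawn: `Clc1ccc([CH:3]=[N+:8]=[N-:5])cc1.COC(=O)[C:1]#[C:6]C(F)(F)F>>COC(=O)[C:1]1=[C:6](C(F)(F)F)[N:5]=[N:8][C@@H:3]1c1ccc(Cl)cc1`. As drawn, from left to right, this step is a 1,3-dipolar cycloaddition of a diazo compound to an alkyne.

The diazo compound `[N-:5]=[N+:8]=[CH:3]c1ccc(Cl)cc1` supplies a chain of three atoms, C3, N8 and N5. As drawn, N8, the middle atom of the chain, has a positive formal charge, and N5, the end atom, has a negative formal charge. C3 carries one hydrogen and a phenyl ring, and that ring has a chlorine atom at the position para to C3. The alkyne `COC(=O)[C:1]#[C:6]C(F)(F)F` supplies the remaining two atoms, C1 and C6, joined by a triple bond. C1 carries a methyl ester group, attached through its carbonyl carbon, and C6 carries a trifluoromethyl group. Each alkyne carbon therefore holds one substituent, and the two substituents differ. The labels show how the ends pair: C3, the carbon of the diazo compound, is joined to C1, the carbon with the ester group, and N5, the end nitrogen, is joined to C6, the carbon with the trifluoromethyl group.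

The product `COC(=O)[C:1]1=[C:6](C(F)(F)F)[N:5]=[N:8][C@@H:3]1c1ccc(Cl)cc1` is a ring of five atoms, linked in the order C1, C6, N5, N8, C3 and back to C1, and its drawing has no formal charges. Two bonds form. The new bond C3-C1 links the carbon with the aryl ring to the carbon with the ester group, and the new bond N5-C6 links nitrogen to the carbon with the trifluoromethyl group. C3-N8 drops to a single bond, and C1-C6 drops to a double bond. N5-N8 is drawn as a double bond on both sides of the reaction. In the product, C3 has four different neighbours: hydrogen, the aryl ring, N8 and C1. It is a stereocentre, drawn with one configuration. The aryl ring and the ester group stand on the neighbouring ring atoms C3 and C1, and the ester group and the trifluoromethyl group stand on the neighbouring ring atoms C1 and C6.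

How far a bond has come means the share that it has made of its change in Wiberg bond order between the path's two ends; energies are electronic, at B3LYP-D3(BJ)/def2-SVP, in the gas phase, counted from the complex of the two partners. The step has a barrier of 12.9 kcal/mol and a reaction energy of -44.6 kcal/mol. The saddle point has C3-C1 at 2.27 Å (bond order 0.26) and N5-C6 at 2.21 Å (bond order 0.28). 26%: so far, on the mean, the two forming bonds have come at the saddle point; over 233 steps of the class, computed alike, the median is 27%, and the middle eight tenths run from 23% to 30%: this step lies inside that span. Halved at the median of their reaction energies, -44.0 kcal/mol, these steps show a median of 25% at the saddle points of the more downhill half and of 28% in the other half: in this class the bonds have come less far at the saddle points of the more downhill steps; this step is of the more downhill half. Its class beside two others computed alike, in the order of their median reaction energies; each gives that median and the median of how far the bonds have come at the saddle points: this step's own class, 233 steps: -44.0 kcal/mol, 27%; 90 steps of the kind a [3,3]-sigmatropic rearrangement of an allylic imidate to an amide (the Overman type): -19.1 kcal/mol, 45%; 333 steps of the kind a cheletropic loss of carbon monoxide from a cyclic ketone to a diene: +28.4 kcal/mol, 58%. A next step of this step's class has 4 points to allow for around the class's median: eight of ten or more of its steps keep within that; less far the more downhill that next step is. B3LYP-D3(BJ)/def2-SVP puts this step's reaction energy too high: on the same geometries ωB97M-V/def2-TZVP gives -51.9 kcal/mol. At ωB97M-V/def2-TZVP the median reaction energy for this step's class would be about -49 kcal/mol in place of -44.0 kcal/mol.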